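The bonds to account for in `O=[N+]([O-])c1ccc([C@@H:6]2[CH:8]=[CH:11][CH2:5][CH:9]=[CH:7]2)cc1>>O=[N+]([O-])c1ccc(-[c:6]2[cH:8][cH:11][cH:5][cH:9][cH:7]2)cc1.[H][H]` are H6-H5, which has to be made, and H6-C6 and C5-H5, which have to be broken. The step drawn here, read from left to right, is a loss of dihydrogen from a cyclohexa-1,4-diene to an arene.

Read as drawn, the core of the reactant is a six-membered carbon ring made up of C6, C8, C11, C5, C9 and C7. It holds two drawn double bonds, C8-C11 and C9-C7. The other two ring carbons, C6 and C5, are the saturated ones, and they are the atoms that give up hydrogen. Two ring atoms lie between them on each side: C8 and C11 on one, C7 and C9 on the other. C6 carries H6 and a benzene ring that has a nitro group para to the point of attachment. C5 is a methylene carbon: it carries H5 and a second hydrogen, which stays in place. C8, C11, C9 and C7 carry one hydrogen each, and those four hydrogens take no part. The nitro group is drawn with a positive nitrogen and a negative oxygen, so the molecule as a whole is neutral. No bond of the nitrophenyl group changes, and the bond joining it to C6 stays.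

There is one reactant and no reagent on the left of the arrow, and both departing hydrogens come from that one molecule. Within the ring, C6-C8, C6-C7, C11-C5 and C5-C9, drawn single in the diene, gain double-bond character, while C8-C11 and C9-C7 drop in order from their drawn double bonds.

What is new on the right is a second benzene ring, built from those six carbons, and free dihydrogen made of H6 and H5. In the new ring C6 bears the nitrophenyl group and no hydrogen, and C5 bears one hydrogen.

In this class one molecule passes through the saddle point; level, geometries and harmonic frequencies: B3LYP-D3(BJ)/def2-SVP; an ideal gas, 298.15 K, 1 atm; barriers count from the reactant at its lowest located minimum. Added here are the changes in zero-point energy and thermal enthalpy and the entropy term, which is minus the temperature times the change in entropy. 45.5 kcal/mol in electronic energy, 41.4 kcal/mol in free energy: a correction of -4.1 kcal/mol. 74 reactions of the class are counted: their median correction is -4.0 kcal/mol, and four of five run from -4.3 kcal/mol to -3.5 kcal/mol; here it lies inside that range. For a further reaction of the class: its electronic barrier less 4.0 kcal/mol, margin 0.5 kcal/mol: enough in at least four of five counted reactions. 45.5 kcal/mol less 4.0 kcal/mol leaves 41.5 kcal/mol; computed: 41.4 kcal/mol; the gap, 0.1 kcal/mol, lies inside the margin.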